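`C=[CH:8][CH2:1][C:6](C)(C)[NH:9]O`

Three bonds carry this reaction: N9-C8 forms, while C1-C8 breaks and C6-N9 breaks. The starting molecule is `C=[CH:8][CH2:1][C:6](C)(C)[NH:9]O`. In it the nitrogen N9, which bears a hydroxyl group and a hydrogen, is attached to the quaternary carbon C6 with its two methyl groups. C6 is joined to the methylene carbon C1, and C1 is joined to C8, the inner carbon of a terminal vinyl group. The chain therefore reads N9, C6, C1, C8. When the two ends of this chain are joined, the reacting atoms form a ring of four atoms at the transition state. Two fragments leave this ring. One is `C[C:6](C)=[CH2:1]`, in which C6-C1 rises to a double bond. The other is `C=[CH:8][NH:9]O`, in which the vinyl group is now attached to nitrogen through C8. In effect the vinyl group moves from carbon to nitrogen and the remaining carbon skeleton departs as an alkene.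

The drawn structures leave several things open. Do the three bonds change at once, or one by one, and in which sequence? Where on the path does the transition state lie? How high is the barrier of such a four-membered exchange?

Two conventions are needed for the walk along the path. For the energies, the level is B3LYP-D3(BJ)/def2-SVP in the gas phase and the energies are given in electronic energy, unless something else is named; a barrier is counted from the minimum at the reactant end of the path. For the bonds, by bond order is meant the Wiberg bond order in the IAO basis.

The place to look at in the middle of the path is the ring itself, with the contact between nitrogen and the vinyl carbon on one side and the two old bonds on the other sides. In the calculation, at 51% of the stretch of the path in which the bonds change the electronic energy at B3LYP-D3(BJ)/def2-SVP in the gas phase is 73.2 kcal/mol above the minimum at the reactant end of the path, with N9-C8 at 1.50 Å (bond order 0.88), C1-C8 at 2.05 Å (0.52), C6-N9 at 1.55 Å (0.82). The position of the saddle point can be stated next: the transition state lies at 58% of the stretch of the path in which the bonds change. Its height is the quantity that decides how accessible the exchange is. The path's own value is a barrier in electronic energy above the minimum at the reactant end of the path at B3LYP-D3(BJ)/def2-SVP in the gas phase that comes to 73.7 kcal/mol. A single-point energy on the same geometries yields a barrier in electronic energy above the minimum at the reactant end of the path at ωB97M-V/def2-TZVP//B3LYP-D3(BJ)/def2-SVP in the gas phase that comes to 77.7 kcal/mol.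

The question of sequence is settled pair by pair. For the new bond and the carbon-carbon bond, along the path C1-C8 lags behind N9-C8. For the two bonds that are given up, along the path C6-N9 lags behind C1-C8.

What remains is the far end of the path. There the thing to inspect is the separation of the two fragments, that is, the distances from C1 to C8 and from C6 to N9, beside the bond that holds the vinyl group on nitrogen. The computed path shows that at 98% of the stretch of the path in which the bonds change the electronic energy at B3LYP-D3(BJ)/def2-SVP in the gas phase is 44.5 kcal/mol above the minimum at the reactant end of the path, with N9-C8 at 1.41 Å (bond order 1.04), C1-C8 at 2.80 Å (0.02), C6-N9 at 2.25 Å (0.07).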